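Begin at the reactant end of the path, before any bond has started to change. You have two molecules there, and the step turns them into one: `FC(F)[C:4]#[N+:5][S-:6].C[C:1](c1ncco1)=[O:7]>>C[C@@:1]1(c2ncco2)[S:6][N:5]=[C:4](C(F)F)[O:7]1`. What is the first molecule? `FC(F)[C:4]#[N+:5][S-:6]` is a nitrile sulfide, a chain of C4, N5 and S6. C4 is triple-bonded to N5, N5 carries the formal plus charge, and S6, at the end of the chain, carries the formal minus charge. And the second molecule? `C[C:1](=[O:7])c1ncco1` is a ketone: its carbonyl carbon C1 is double-bonded to O7 and bears a methyl group and an oxazole ring. That ring is attached through its carbon between the ring oxygen and the ring nitrogen. Now look at the other end of the path. `C[C@]1(c2ncco2)OC(C(F)F)=NS1` has no formal charges, and it holds a new five-membered ring of one sulfur, one nitrogen, one oxygen and two carbons, with the oxazole ring as a substituent.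

The step drawn here, read from left to right, is a 1,3-dipolar cycloaddition of a nitrile sulfide to a carbonyl group.

Which bonds change? Two bonds form. C4-O7 joins the carbon end of the nitrile sulfide to the carbonyl oxygen, and S6-C1 joins the sulfur end to the carbonyl carbon. Does anything break outright? Nothing does. C4-N5 is drawn triple in the reactant and double in the product, and O7-C1 drops to a single bond. Walk round the new ring and you pass C1, S6, N5, C4 and O7, and then you are back at C1.

What sits on the reacting atoms? C4 bears a difluoromethyl group, whose carbon holds two fluorines and one hydrogen. In the product C4 keeps that group, and it is bonded to O7 and double-bonded to N5. C1 bears the methyl group and the oxazole ring, and both stay on it throughout. In the product C1 has four single bonds, to the methyl carbon, the oxazole carbon, S6 and O7. These are four different groups, and the product is drawn with one configuration at C1. Next to C1, the oxazole carbon stands between the ring oxygen and the ring nitrogen. The oxazole ring itself has no bond on the list of changes, and neither has the difluoromethyl group.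

Counted from the complex of the two partners, the energies are electronic, at B3LYP-D3(BJ)/def2-SVP in the gas phase; how far a bond has come is measured by the share made of its change in Wiberg bond order from end to end of the path. This step's barrier is 14.1 kcal/mol and its reaction energy -19.4 kcal/mol. The saddle point has C4-O7 at 1.87 Å (bond order 0.36) and S6-C1 at 2.76 Å (bond order 0.26). On the mean the two forming bonds have come 32% of their way at the saddle point; the 56 steps of its class computed alike show a median of 32%, eight of ten between 29% and 34%: this step lies inside that span. These steps split at their median reaction energy, -23.5 kcal/mol: the more downhill half has its saddle points at a median of 31%, the other half at 32%: within a point of each other: in this class the two halves do not part; this step is of the less downhill half. Three classes, computed alike and ordered by their median reaction energies, each with that median and, behind it, the median of how far the bonds have come at its saddle points: a 1,3-dipolar cycloaddition of a nitrile oxide to a thiocarbonyl group, 64 steps: -35.4 kcal/mol, 23%; this step's class, 56 steps: -23.5 kcal/mol, 32%; a loss of dinitrogen from a 2,5-disubstituted tetrazole to a nitrile imine, 256 steps: +19.1 kcal/mol, 68%. In this step's class the bonds have come within 3 points of the class's median in eight of ten or more of the steps: so much to allow for on a next step of the class. For steps of this kind the more reliable ωB97M-V/def2-TZVP puts the reaction energy about 13 kcal/mol lower than B3LYP-D3(BJ)/def2-SVP does, which would make it about -32 kcal/mol for this step. At ωB97M-V/def2-TZVP the median reaction energy for this step's class would be about -36 kcal/mol in place of -23.5 kcal/mol. At ωB97M-V/def2-TZVP the median reaction energy for the 1,3-dipolar cycloaddition of a nitrile oxide to a thiocarbonyl group would be about -45 kcal/mol in place of -35.4 kcal/mol.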